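Bonds to make and break in `CC(=O)N(C)[C:7](=[CH2:8])[CH-:9][N+:2](C)=[CH2:3]>>CC(=O)N(C)[C:7]1=[CH:9][N:2](C)[CH2:3][CH2:8]1`: C3-C8 forms, N2-C3 drops to a single bond, C7-C8 drops to a single bond, C9-C7 rises to a double bond, and no bond breaks outright.

As drawn, from left to right, this step is a 1,5-electrocyclisation of a C-vinyl azomethine ylide.

Read along the reactant, `[CH2:8]=[C:7]([CH-:9][N+:2](=[CH2:3])C)N(C)C(C)=O`: the reacting atoms make an open chain of five, running C8, C7, C9, N2, C3. C8 is a methylene end with two hydrogens, double-bonded to C7. C7 carries no hydrogen. It is singly bonded to C9 and bears the amide nitrogen, and that nitrogen in turn carries a methyl group and an acetyl group. Note to self: this amide group hangs on C7, an interior carbon of the chain, and the drawing is easy to misread there. C9 bears one hydrogen and the formal negative charge. N2 bears the formal positive charge and a methyl group; it is singly bonded to C9 and double-bonded to C3. C3 is the other methylene end, also with two hydrogens. The two formal charges cancel, so the molecule as a whole is neutral. The acetyl group and both methyl groups stand outside the list of bonds that change.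

The product, `CC(=O)N(C)[C:7]1=[CH:9][N:2](C)[CH2:3][CH2:8]1`, has a new five-membered ring of C7, C9, N2, C3 and C8, closed by C3-C8. The formal charges are gone: N2 is now a neutral ring nitrogen with its methyl group, C9 keeps its one hydrogen and is double-bonded to C7, and C7 bears the amide nitrogen as a substituent on the ring. C3 and C8 are now ring methylenes joined to each other.

Barriers from the reactant at its lowest located minimum, in electronic energy, in the gas phase, on geometries optimised at B3LYP-D3(BJ)/def2-SVP.

The barrier of this step: 10.5 kcal/mol at B3LYP/def2-SVP; 9.4 kcal/mol at B3LYP-D3(BJ)/def2-SVP; the move, -1.1 kcal/mol.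

In its class, 93 steps computed alike, the same change comes to -0.5 kcal/mol in the median and to between -1.0 kcal/mol and +0.1 kcal/mol in eight of ten: this step lies under the lower end of that span.

Between B3LYP/def2-SVP and B3LYP-D3(BJ)/def2-SVP the class's median move is small, -0.5 kcal/mol: on a next step of this class computed alike it is the allowance that counts: 0.6 kcal/mol around the barrier at B3LYP/def2-SVP with the median added, as in eight of ten or more of these steps.

On this step itself 10.5 kcal/mol with the median added gives 10.0 kcal/mol, 0.6 kcal/mol from the 9.4 kcal/mol at B3LYP-D3(BJ)/def2-SVP: within that allowance; the allowance is the longer of the span's two sides, so a step beyond the span's nearer end can still lie within the allowance; with nothing added the two barriers lie 1.1 kcal/mol apart; this step is itself among the 93 steps counted.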